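`C[N:2]1[C:4](=[O:9])[C:1](=O)[C:6](Cl)=[C:3]1c1ncco1`

Start with the ring as drawn: five atoms, N2, C4, C1, C6 and C3. N2 carries a methyl group and sits between C3 and C4. C4 is a carbonyl carbon with O9 on it, and its other ring neighbour, C1, is a second carbonyl carbon. C6 carries the chlorine. C3, joined to C6 by the ring double bond, carries the oxazole ring.

The step as drawn: `C[N:2]1[C:4](=[O:9])[C:1](=O)[C:6](Cl)=[C:3]1c1ncco1>>C/[N:2]=[C:3](\c1ncco1)[C:6](Cl)=[C:1]=O.[C-:4]#[O+:9]`.

As drawn, from left to right, this step is a loss of carbon monoxide from a pyrrole-2,3-dione to an imidoylketene.

Reading the two sides, two bonds break, N2-C4 and C4-C1, and C4 leaves with O9 as carbon monoxide. N2-C3 rises to a double bond, C1-C6 rises to a double bond, C4-O9 rises to a triple bond, and C6-C3 drops to a single bond. So the ring opens to a chain running from the imine nitrogen N2 to the ketene carbon C1.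

One would expect the lone pair on N2 to help carbon monoxide leave by turning into the new imine pi bond. The forecaster reasoned that the oxazole ring and the chlorine should stabilize the opening pi system. The forecaster thought the price of breaking two ring bonds in a single step should work against this help. For the overall energy, the forecaster reasoned that the triple bond of carbon monoxide and the conjugated imine-ketene chain should count as gains. It reasoned that the lost amide stabilization, the lost ketone carbonyl and the high-energy ketene should count as costs. The forecaster expected the fragmentation to end uphill.

On conventions: here the level is ωB97M-V/def2-TZVP//B3LYP-D3(BJ)/def2-SVP in the gas phase, energies are told in electronic energy and a barrier is measured from the reactant at its lowest located minimum, save where something else is named. The calculation finds a barrier that comes to 48.3 kcal/mol above the reactant at its lowest located minimum, in electronic energy at ωB97M-V/def2-TZVP//B3LYP-D3(BJ)/def2-SVP in the gas phase. The blind forecast of 38.0 kcal/mol for the barrier in electronic energy above the reactant at its lowest located minimum at ωB97M-V/def2-TZVP//B3LYP-D3(BJ)/def2-SVP in the gas phase turned out 10.3 kcal/mol too low.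

A second starting point gives a barrier that comes to 48.3 kcal/mol above the minimum at the reactant end of the path, in electronic energy at ωB97M-V/def2-TZVP//B3LYP-D3(BJ)/def2-SVP in the gas phase.

Next, the level of theory: one set of structures, the saddle point and the minima on both sides as optimised at B3LYP-D3(BJ)/def2-SVP, gives a barrier in electronic energy above the reactant at its lowest located minimum in the gas phase of 52.7 kcal/mol at B3LYP-D3(BJ)/def2-SVP, 51.5 kcal/mol at M06-2X/6-31G(d), 52.2 kcal/mol at ωB97X-D/def2-TZVP and 48.3 kcal/mol at ωB97M-V/def2-TZVP. Taken one at a time, going from B3LYP-D3(BJ)/def2-SVP to M06-2X/6-31G(d)//B3LYP-D3(BJ)/def2-SVP, in electronic energy in the gas phase, lowers the barrier, counted from the reactant at its lowest located minimum, by 1.2 kcal/mol. Going from B3LYP-D3(BJ)/def2-SVP to ωB97X-D/def2-TZVP//B3LYP-D3(BJ)/def2-SVP, in electronic energy in the gas phase, moves the barrier, counted from the reactant at its lowest located minimum, by 0.5 kcal/mol: the two values count as about the same.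

Solvent models come last. Going from the gas phase to a conductor-like polarizable continuum model of toluene at B3LYP-D3(BJ)/def2-SVP, in electronic energy, raises the barrier, counted from the reactant at its lowest located minimum, by 2.4 kcal/mol, and going from the gas phase to the SMD (solvation model based on density) continuum model of toluene at B3LYP-D3(BJ)/def2-SVP, in electronic energy, raises the barrier, counted from the reactant at its lowest located minimum, by 4.3 kcal/mol. Going from the gas phase to a conductor-like polarizable continuum model of acetonitrile at B3LYP-D3(BJ)/def2-SVP, in electronic energy, raises the barrier, counted from the reactant at its lowest located minimum, by 4.5 kcal/mol, and going from the gas phase to the SMD (solvation model based on density) continuum model of acetonitrile at B3LYP-D3(BJ)/def2-SVP, in electronic energy, raises the barrier, counted from the reactant at its lowest located minimum, by 6.2 kcal/mol.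

The step ends on a reaction energy that comes to 34.7 kcal/mol between the minima at the two ends of the path, in electronic energy at ωB97M-V/def2-TZVP//B3LYP-D3(BJ)/def2-SVP in the gas phase. The path also has a reaction energy that comes to 45.0 kcal/mol between the minima at the two ends of the path, in electronic energy at B3LYP-D3(BJ)/def2-SVP in the gas phase. The two sides show a reaction energy that comes to 35.7 kcal/mol between the separate, relaxed molecules of the two sides, in electronic energy at ωB97M-V/def2-TZVP//B3LYP-D3(BJ)/def2-SVP in the gas phase. The blind forecast of 5.0 kcal/mol for the reaction energy in electronic energy between the separate, relaxed molecules of the two sides at ωB97M-V/def2-TZVP//B3LYP-D3(BJ)/def2-SVP in the gas phase turned out 30.7 kcal/mol too low.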